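In `C[C@@H]1C(=O)[NH:3][C@@H:2]1[CH3:5]>>C[C@@H]1C(=O)[NH+:3]=[C-:2]1.[CH4:5]`, a methyl group, C5, and a hydrogen, H2, sit on the ring carbon C2, next to the ring nitrogen N3 of a four-membered lactam. Sorted by what happens to the bonds, this step stands with steps that start from one molecule, from two public data sets, recomputed alike, in which likewise a carbon-hydrogen bond forms, a carbon-carbon bond breaks, a carbon-hydrogen bond breaks and a carbon-nitrogen single bond becomes a double bond. Membership goes by the changing bonds and by which of them share an atom, not by what else the molecule bears; the largest member has 10 non-hydrogen atoms. The reactant is a beta-lactam with a methyl group on each of two neighbouring ring carbons. Its ring runs from N3 through the carbonyl carbon and the carbon bearing the second methyl group to C2, which closes back onto N3. N3 is an amide nitrogen with one hydrogen, bonded to the carbonyl carbon and to C2. The fourth neighbour of C2 is the ring carbon with the second methyl group. One molecule gives two in this step: a charged-drawn ring compound and methane. Two bonds at C2 break, C2-H2 and C5-C2, and C5-H2 forms, which makes H2 and C5 part of the methane. C2-N3 rises to a double bond. The product ring carries a formal negative charge on C2, which now bears neither hydrogen nor methyl group, and a formal positive charge on N3, which bears one hydrogen. At the saddle point, three of the four named atoms form a ring, and the other labelled atom lies outside it. Both barriers are electronic energies in the gas phase, counted from the minimum at the reactant end of the path, on geometries from B3LYP-D3(BJ)/def2-SVP. +4.9 kcal/mol: by so much this step's barrier moves from B3LYP-D3(BJ)/def2-SVP, 87.4 kcal/mol, to ωB97M-V/def2-TZVP, 92.3 kcal/mol. That move has a median of +5.3 kcal/mol in its class (94 steps computed alike) and runs from +0.8 kcal/mol to +9.3 kcal/mol in eight of ten: this step lies inside that span. What carries over to a next step computed alike is the barrier at B3LYP-D3(BJ)/def2-SVP plus the class's median, with an allowance of 4.5 kcal/mol, as an estimate of the barrier at ωB97M-V/def2-TZVP: the sum lay that near in eight of ten or more of the steps counted. If nothing is added, this step's barrier at B3LYP-D3(BJ)/def2-SVP is 4.9 kcal/mol off the one at ωB97M-V/def2-TZVP; the class's median added gives a sum of 92.7 kcal/mol, 0.4 kcal/mol away: within the allowance. This step is one of the 94 steps counted.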